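Look at the two molecules as drawn. In `[CH:2]#[N+:7][S-:9]`, C2 carries one hydrogen and a triple bond to N7, and N7, with the positive formal charge, is bonded to S9, with the negative one. In `CO[C:3]#[CH:5]`, C3 carries the methoxy group, and C5, at the other end of the triple bond, carries one hydrogen. What has to happen? C2-C3 forms and S9-C5 forms, and the product is `CO[c:3]1[cH:2][n:7][s:9][cH:5]1`, a ring of five atoms with the methoxy group on C3.

The saddle point of this step and the minima on both sides were optimised at B3LYP-D3(BJ)/def2-SVP in the gas phase. Every other level you meet here is a single point on those structures. So how high is the barrier, and how far does the number differ from level to level? Energies are given in electronic energy at B3LYP-D3(BJ)/def2-SVP in the gas phase, unless something else is named, and a barrier is counted from the separated molecules.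

Begin with the levels that keep the basis set of the geometry's own level. What happens when you take away the dispersion term? In electronic energy in the gas phase, the change from B3LYP-D3(BJ)/def2-SVP to B3LYP/def2-SVP//B3LYP-D3(BJ)/def2-SVP raises the barrier, counted from the separated molecules, by 4.7 kcal/mol. And with another functional on the same basis set? In electronic energy in the gas phase, the change from B3LYP-D3(BJ)/def2-SVP to PBE0-D3(BJ)/def2-SVP//B3LYP-D3(BJ)/def2-SVP moves the barrier, counted from the separated molecules, by 0.4 kcal/mol, which counts as about the same. Now change the basis set. What does that do? In electronic energy in the gas phase, the change from B3LYP-D3(BJ)/def2-SVP to B3LYP-D3(BJ)/6-31G(d)//B3LYP-D3(BJ)/def2-SVP lowers the barrier, counted from the separated molecules, by 1.1 kcal/mol. What about a level that differs from the geometry's own in both functional and basis set? In electronic energy in the gas phase, the change from B3LYP-D3(BJ)/def2-SVP to M06-2X/6-31G(d)//B3LYP-D3(BJ)/def2-SVP raises the barrier, counted from the separated molecules, by 2.9 kcal/mol.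

Those are the shifts; how high are the barriers themselves? Your starting point is a barrier in electronic energy above the separated molecules at B3LYP-D3(BJ)/def2-SVP in the gas phase that comes to 6.5 kcal/mol. Next comes a barrier in electronic energy above the separated molecules at B3LYP/def2-SVP//B3LYP-D3(BJ)/def2-SVP in the gas phase that comes to 11.2 kcal/mol. Then you have a barrier in electronic energy above the separated molecules at PBE0-D3(BJ)/def2-SVP//B3LYP-D3(BJ)/def2-SVP in the gas phase that comes to 6.0 kcal/mol. With the other basis set, the calculation finds a barrier in electronic energy above the separated molecules at B3LYP-D3(BJ)/6-31G(d)//B3LYP-D3(BJ)/def2-SVP in the gas phase that comes to 5.4 kcal/mol. The last of the five is a barrier in electronic energy above the separated molecules at M06-2X/6-31G(d)//B3LYP-D3(BJ)/def2-SVP in the gas phase that comes to 9.4 kcal/mol.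

Now the step as a whole: how much energy lies between the two sides? Start again from a reaction energy in electronic energy between the separate, relaxed molecules of the two sides at B3LYP-D3(BJ)/def2-SVP in the gas phase that comes to -90.2 kcal/mol. Next stands a reaction energy in electronic energy between the separate, relaxed molecules of the two sides at B3LYP/def2-SVP//B3LYP-D3(BJ)/def2-SVP in the gas phase that comes to -84.8 kcal/mol. Then you read a reaction energy in electronic energy between the separate, relaxed molecules of the two sides at PBE0-D3(BJ)/def2-SVP//B3LYP-D3(BJ)/def2-SVP in the gas phase that comes to -100.6 kcal/mol. After that comes a reaction energy in electronic energy between the separate, relaxed molecules of the two sides at B3LYP-D3(BJ)/6-31G(d)//B3LYP-D3(BJ)/def2-SVP in the gas phase that comes to -92.9 kcal/mol. The last of the five is a reaction energy in electronic energy between the separate, relaxed molecules of the two sides at M06-2X/6-31G(d)//B3LYP-D3(BJ)/def2-SVP in the gas phase that comes to -93.6 kcal/mol.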